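The groups on the ring of `COC(=O)[C:6]1=[C:5](c2ccccc2F)[N:9](C)[C:1](=[O:3])[C:7]1=[O:2]` can be read off as drawn. The ring has five members, running C6, C5, N9, C1, C7, with C7 bonded back to C6. C6 bears a methyl ester group, attached through the ester's carbonyl carbon. C5 bears a phenyl ring with a fluorine on the ring carbon next to the point of attachment. N9 bears a methyl group. C1 carries O3 as a carbonyl oxygen, and with N9 beside it this position is an amide carbonyl. C7 carries O2 as a ketone oxygen, which makes C1 and C7 two adjacent carbonyl carbons. C6 and C5 share the one carbon-carbon double bond of the ring. N9 thus stands between C5, with its fluorophenyl ring, and the carbonyl carbon C1, while C7 stands between C1 and C6, with its ester group.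

The whole change as drawn is `COC(=O)[C:6]1=[C:5](c2ccccc2F)[N:9](C)[C:1](=[O:3])[C:7]1=[O:2]>>COC(=O)[C:6](/[C:5](c1ccccc1F)=[N:9]/C)=[C:7]=[O:2].[C-:1]#[O+:3]`. As drawn, from left to right, this step is a loss of carbon monoxide from a pyrrole-2,3-dione to an imidoylketene.

One molecule goes in and two come out. N9-C1 breaks and C1-C7 breaks in the same step. These are the two ring bonds that C1 has, so C1 leaves the ring with O3 still attached. C1-O3, a double bond in the reactant, is drawn as a triple bond in `[C-]#[O+]`. No bond forms between atoms that were previously unconnected. The four ring atoms that remain open out into the chain C7, C6, C5, N9 of `C/[N:9]=[C:5](/[C:6](=[C:7]=[O:2])C(=O)OC)c1ccccc1F`. Along that chain, N9-C5 rises to a double bond. C6-C5 drops to a single bond. C7-C6 rises to a double bond. C7 now has only O2 and C6 as neighbours, and it is the central carbon of the ketene unit. Every substituent stays on its atom. The ester group remains on C6, which now lies between the ketene carbon C7 and the imine carbon C5. The fluorophenyl ring remains on C5, and the methyl group remains on N9, the imine nitrogen.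

How far a bond has come means the share that it has made of its change in Wiberg bond order between the path's two ends; energies are electronic, at B3LYP-D3(BJ)/def2-SVP, in the gas phase, counted from the minimum at the reactant end of the path. 45.4 kcal/mol is the barrier, +34.7 kcal/mol the reaction energy. The saddle point has N9-C1 at 2.10 Å (bond order 0.30) and C1-C7 at 2.27 Å (bond order 0.24). There the two breaking bonds have come 73% of their way on the mean; in its class, 49 steps computed alike, the median is 75% and eight of ten lie between 71% and 78%: this step lies inside that span. Up to a reaction energy of +39.7 kcal/mol, their median, these steps make up the less uphill half, with saddle points at a median of 73%; the other half at 75%: in this class the bonds have come less far at the saddle points of the less uphill steps; this step is of the less uphill half. Its class beside two others computed alike, in the order of their median reaction energies; each gives that median and the median of how far the bonds have come at the saddle points: 165 steps of the kind a Curtius rearrangement: -47.7 kcal/mol, 35%; 90 steps of the kind a Wolff rearrangement: -23.2 kcal/mol, 40%; this step's own class, 49 steps: +39.7 kcal/mol, 75%. B3LYP-D3(BJ)/def2-SVP puts this step's reaction energy too high: on the same geometries ωB97M-V/def2-TZVP gives +25.6 kcal/mol. At ωB97M-V/def2-TZVP the median reaction energy for this step's class would be about +31 kcal/mol in place of +39.7 kcal/mol. At ωB97M-V/def2-TZVP the median reaction energy for the Curtius rearrangement would be about -56 kcal/mol in place of -47.7 kcal/mol. At ωB97M-V/def2-TZVP the median reaction energy for the Wolff rearrangement would be about -33 kcal/mol in place of -23.2 kcal/mol.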